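`CS[C:8](=[S:9])[O:7][CH2:3]/[CH:6]=[CH:1]/[N+](=O)[O-]`

Six atoms make up the ring in which the bonds change: S9, C8, O7, C3, C6 and C1, taken in that order around the step `CS[C:8](=[S:9])[O:7][CH2:3]/[CH:6]=[CH:1]/[N+](=O)[O-]>>CS[C:8]([S:9][C@H:1]([N+](=O)[O-])[CH:6]=[CH2:3])=[O:7]`. The step drawn here, read from left to right, is a [3,3] rearrangement of an O-allylic thiono compound to the S-allylic thiolo compound, drawn as one step.

What has to change around this ring? Reading the two sides, S9-C1 is the new bond and O7-C3 breaks. C8-O7 rises to a double bond and S9-C8 drops to a single bond. At the other end of the ring, C3-C6 rises to a double bond and C6-C1 drops to a single bond.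

Which groups sit on the reacting atoms? C1 bears the nitro group and one hydrogen, and the nitro group stays on C1 on both sides. C8 bears a methylthio group, also on both sides. C3 is a methylene carbon on the left and the methylene end of a vinyl group on the right.

How long are the two key bonds at the saddle point? The optimised structure has lengths of 2.55 Å for S9-C1 and 1.94 Å for O7-C3 at the transition state. The ends of the path supply the comparison, with O7-C3 measuring 1.44 Å at the reactant end of the path and S9-C1 measuring 1.82 Å at the product end of the path. The ring of six atoms at the saddle point has the boat shape.

Which of the two bonds has come further? Charges are IAO charges and bond orders are Wiberg bond orders in the IAO basis, at B3LYP-D3(BJ)/def2-SVP. In the calculation, S9-C1 stands at 31% of its change in bond order at the transition state, and O7-C3 stands at 56% of its change in bond order. O7-C3 is further along than S9-C1 at the transition state. Taking the pair as one, the two forming and breaking bonds have made 44% of their change in bond order on average at the transition state, and the transition state is central. Along the path the bonds change in one stage.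

What of the other four bonds in the ring? The saddle point carries a bond order of 1.43 for C8-O7 at the transition state and a bond order of 1.36 for C3-C6. Beside these stand a bond order of 1.33 for S9-C8 and a bond order of 1.50 for C6-C1.

Does O7 take up electrons as its bond to C3 stretches, and does S9 give any up? The calculation pairs a charge of -0.30 e on O7 at the reactant end of the path with a charge of -0.38 e on O7 at the transition state. The sulfur shows a charge of -0.19 e on S9 at the reactant end of the path and a charge of -0.14 e on S9 at the transition state.

How high is the climb to this structure? What follows is free energy (low modes after Grimme, 1 M) at M06-2X/def2-TZVP on geometries from B3LYP-D3(BJ)/def2-SVP in the gas phase, with each barrier counted from the minimum at the reactant end of the path, wherever nothing else is named. In the calculation, on the geometries optimised at B3LYP-D3(BJ)/def2-SVP, the saddle point's and those of the minima on both sides, the barrier in free energy (low modes after Grimme, 1 M) above the minimum at the reactant end of the path in the gas phase comes to 27.7 kcal/mol at B3LYP-D3(BJ)/def2-SVP, 30.9 kcal/mol at B3LYP/6-31G(d), 30.5 kcal/mol at PBE0-D3(BJ)/def2-TZVP, 34.7 kcal/mol at ωB97X-D/def2-TZVP and 35.0 kcal/mol at M06-2X/def2-TZVP.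

Does a surrounding medium move the barrier? At B3LYP-D3(BJ)/def2-SVP, in electronic energy, the SMD (solvation model based on density) continuum model of acetonitrile in place of the gas phase moves the barrier, counted from the reactant at its lowest located minimum, by 0.3 kcal/mol: the two values count as about the same.

Where does the step end? The path closes with a reaction energy of -6.0 kcal/mol in free energy (low modes after Grimme, 1 M) between the minima at the two ends of the path at M06-2X/def2-TZVP//B3LYP-D3(BJ)/def2-SVP in the gas phase.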